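`CC(=O)[N:2]1[CH:8]=[C:6](C2OCCO2)[CH2:9]1`

Looking at the drawing, I see an acetyl group on N2 and a dioxolane ring on C6. N2, C8, C6 and C9 make up a four-membered ring, with a double bond between C8 and C6, and C9 is a methylene carbon joined to N2. The step as drawn is `CC(=O)[N:2]1[CH:8]=[C:6](C2OCCO2)[CH2:9]1>>CC(=O)/[N:2]=[CH:8]/[C:6](C1OCCO1)=[CH2:9]`. The step drawn here, read from left to right, is a ring opening of N-acyl-2-azetines to N-acyl-1-azadienes. Reading across the arrow, N2-C9 breaks. N2-C8 rises to a double bond, C6-C9 rises to a double bond, and C8-C6 drops to a single bond. The acetyl group stays on N2 and the dioxolane ring stays on C6.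

Two plain questions come to mind for anyone thinking of making this compound. How high is the saddle point of this step, and how far does that figure differ from one level of theory to another?

The saddle point and the minima on both sides were optimised at B3LYP-D3(BJ)/def2-SVP, and every other level here is a single point on those geometries. Unless something else is named, an energy here is an electronic energy at B3LYP-D3(BJ)/def2-SVP in the gas phase and a barrier is counted from the reactant at its lowest located minimum. The calculation puts the step at a barrier of 36.2 kcal/mol above the reactant at its lowest located minimum, in electronic energy at B3LYP-D3(BJ)/def2-SVP in the gas phase. A first single point on these structures gives a barrier of 35.3 kcal/mol above the reactant at its lowest located minimum, in electronic energy at B3LYP/6-31G(d)//B3LYP-D3(BJ)/def2-SVP in the gas phase. A second one gives a barrier of 33.7 kcal/mol above the reactant at its lowest located minimum, in electronic energy at B3LYP-D3(BJ)/def2-TZVP//B3LYP-D3(BJ)/def2-SVP in the gas phase. The third shows a barrier of 38.5 kcal/mol above the reactant at its lowest located minimum, in electronic energy at PBE0-D3(BJ)/def2-TZVP//B3LYP-D3(BJ)/def2-SVP in the gas phase. The fourth shows a barrier of 38.9 kcal/mol above the reactant at its lowest located minimum, in electronic energy at M06-2X/6-311+G(d,p)//B3LYP-D3(BJ)/def2-SVP in the gas phase.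

How does the product compare with the reactant in energy? The two optimised minima give a reaction energy that comes to -10.2 kcal/mol between the reactant and the product, each at its lowest located minimum, in electronic energy at B3LYP-D3(BJ)/def2-SVP in the gas phase. The first single point shows a reaction energy that comes to -11.7 kcal/mol between the reactant and the product, each at its lowest located minimum, in electronic energy at B3LYP/6-31G(d)//B3LYP-D3(BJ)/def2-SVP in the gas phase. With the second comes a reaction energy that comes to -12.5 kcal/mol between the reactant and the product, each at its lowest located minimum, in electronic energy at B3LYP-D3(BJ)/def2-TZVP//B3LYP-D3(BJ)/def2-SVP in the gas phase. The third gives a reaction energy that comes to -6.1 kcal/mol between the reactant and the product, each at its lowest located minimum, in electronic energy at PBE0-D3(BJ)/def2-TZVP//B3LYP-D3(BJ)/def2-SVP in the gas phase. The fourth shows a reaction energy that comes to -9.9 kcal/mol between the reactant and the product, each at its lowest located minimum, in electronic energy at M06-2X/6-311+G(d,p)//B3LYP-D3(BJ)/def2-SVP in the gas phase.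

Back to the barrier, and how far does each single point stand from the figure at the level of the geometry? Take the levels in the same order. First, going from B3LYP-D3(BJ)/def2-SVP to B3LYP/6-31G(d)//B3LYP-D3(BJ)/def2-SVP, in electronic energy in the gas phase, moves the barrier, counted from the reactant at its lowest located minimum, by 0.9 kcal/mol: the two values count as about the same. Second, going from B3LYP-D3(BJ)/def2-SVP to B3LYP-D3(BJ)/def2-TZVP//B3LYP-D3(BJ)/def2-SVP, in electronic energy in the gas phase, lowers the barrier, counted from the reactant at its lowest located minimum, by 2.5 kcal/mol. Third, going from B3LYP-D3(BJ)/def2-SVP to PBE0-D3(BJ)/def2-TZVP//B3LYP-D3(BJ)/def2-SVP, in electronic energy in the gas phase, raises the barrier, counted from the reactant at its lowest located minimum, by 2.3 kcal/mol. Fourth, going from B3LYP-D3(BJ)/def2-SVP to M06-2X/6-311+G(d,p)//B3LYP-D3(BJ)/def2-SVP, in electronic energy in the gas phase, raises the barrier, counted from the reactant at its lowest located minimum, by 2.7 kcal/mol.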